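`CCC(=O)c1cc[c:1]([O:5][C:3](SC)=[S:2])cc1`

A: Start with the left-hand structure. C1 is a ring carbon and it carries O5, and O5 is bonded to C3. C3 has a double bond to S2 and also bears a methylthio group. Across the ring from C1 sits a propanoyl group, which stays untouched on both sides of the arrow.

B: Draw the change, then.

A: As drawn: `CCC(=O)c1cc[c:1]([O:5][C:3](SC)=[S:2])cc1>>CCC(=O)c1cc[c:1]([S:2][C:3](SC)=[O:5])cc1`

B: Which bonds are involved?

A: C1-S2 forms and C1-O5 breaks. Within the same step, O5-C3 rises to a double bond and C3-S2 drops to a single bond. The methylthio group stays on C3.

A: As drawn, from left to right, this step is a 1,3 shift of an aryl group from oxygen to sulfur in O-aryl thiono compounds.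

B: So what is open? How high is the saddle point, does that figure depend on the kind of energy, and from where is it counted?

A: Take the plain figure to begin with. Here the level is ωB97M-V/def2-TZVP//B3LYP-D3(BJ)/def2-SVP in the gas phase, energies are told in electronic energy and a barrier is measured from the reactant at its lowest located minimum, save where something else is named. For this step the calculation finds a 39.8 kcal/mol barrier at ωB97M-V/def2-TZVP//B3LYP-D3(BJ)/def2-SVP in the gas phase, in electronic energy, above the reactant at its lowest located minimum.

B: And once zero-point energy comes in?

A: The step then carries a 38.3 kcal/mol barrier at ωB97M-V/def2-TZVP//B3LYP-D3(BJ)/def2-SVP in the gas phase, in electronic energy with zero-point energy, above the reactant at its lowest located minimum.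

B: Enthalpy next?

A: That brings us to a 38.1 kcal/mol barrier at ωB97M-V/def2-TZVP//B3LYP-D3(BJ)/def2-SVP in the gas phase, in enthalpy, above the reactant at its lowest located minimum.

B: Now the free energy. What exactly is the free energy of activation?

A: It is the quantity that enters the rate constant of a step, the work needed at a given temperature and pressure to bring a mole of molecules up to the saddle point. Here the calculation arrives at a 40.0 kcal/mol barrier at ωB97M-V/def2-TZVP//B3LYP-D3(BJ)/def2-SVP in the gas phase, in free energy (harmonic, 1 atm), above the reactant at its lowest located minimum.

B: How far has that moved from the bare electronic figure?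

A: The barrier, counted from the reactant at its lowest located minimum, moves by 0.2 kcal/mol when free energy (harmonic, 1 atm) takes the place of electronic energy at B3LYP-D3(BJ)/def2-SVP in the gas phase: the two values count as about the same.

B: What about the treatment of the low modes?

A: With that treatment the step has a 39.0 kcal/mol barrier at ωB97M-V/def2-TZVP//B3LYP-D3(BJ)/def2-SVP in the gas phase, in free energy (low modes after Grimme, 1 atm), above the reactant at its lowest located minimum.

B: And the standard state?

A: Beside those two stand a 40.0 kcal/mol barrier at ωB97M-V/def2-TZVP//B3LYP-D3(BJ)/def2-SVP in the gas phase, in free energy (harmonic, 1 M), above the reactant at its lowest located minimum and a 39.0 kcal/mol barrier at ωB97M-V/def2-TZVP//B3LYP-D3(BJ)/def2-SVP in the gas phase, in free energy (low modes after Grimme, 1 M), above the reactant at its lowest located minimum.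

B: From where else can the count start?

A: Counted along the path itself, the step has a 39.8 kcal/mol barrier at ωB97M-V/def2-TZVP//B3LYP-D3(BJ)/def2-SVP in the gas phase, in electronic energy, above the minimum at the reactant end of the path.

B: Where does the step lead?

A: The step shows a -14.4 kcal/mol reaction energy at ωB97M-V/def2-TZVP//B3LYP-D3(BJ)/def2-SVP in the gas phase, in electronic energy, between the minima at the two ends of the path. It also shows a -13.2 kcal/mol reaction energy at B3LYP-D3(BJ)/def2-SVP in the gas phase, in electronic energy, between the minima at the two ends of the path.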